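`CC(=O)[C:6]([CH:1]=[CH2:9])=[CH2:7].c1coc(C[CH:3]=[O:2])c1`

Two bonds have to form, C9-C3 and C7-O2, and I write the step out so that I can see them: `CC(=O)[C:6]([CH:1]=[CH2:9])=[CH2:7].c1coc(C[CH:3]=[O:2])c1>>CC(=O)[C:6]1=[CH:1][CH2:9][C@H:3](Cc2ccco2)[O:2][CH2:7]1`. No bond has to break outright. C3-O2 drops to a single bond. C9-C1 drops to a single bond, C6-C7 drops to a single bond, and C1-C6 rises to a double bond. I check the substituents. C6 carries the acetyl group, and the product still has it there. The aldehyde carbon C3 carries a methylene group with the furan ring on it. The new ring in `CC(=O)[C:6]1=[CH:1][CH2:9][C@H:3](Cc2ccco2)[O:2][CH2:7]1` has six atoms: C6, C1, C9, C3, O2 and C7.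

As drawn, from left to right, this step is a hetero-Diels-Alder reaction of a diene with a heterodienophile.

Now I fix the geometry. The saddle point and the minima on both sides were optimised at B3LYP-D3(BJ)/def2-SVP. The saddle point is exo, and its reacting atoms form a ring of six atoms. Every other level I use here is a single point on those geometries. So I have three questions. How high is the barrier? How much energy does the step release? How far apart do the numbers stand from one level to the next?

What follows is electronic energy at B3LYP-D3(BJ)/def2-SVP in the gas phase, with each barrier counted from the separated molecules, wherever nothing else is named.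

I start at the geometry's own level. The calculation gives a barrier that comes to 13.8 kcal/mol above the separated molecules, in electronic energy at B3LYP-D3(BJ)/def2-SVP in the gas phase. For the step as a whole I write down a reaction energy that comes to -32.2 kcal/mol between the separate, relaxed molecules of the two sides, in electronic energy at B3LYP-D3(BJ)/def2-SVP in the gas phase. Those two are my reference.

Now the single points. The first one yields a barrier that comes to 17.9 kcal/mol above the separated molecules, in electronic energy at M06-2X/6-311+G(d,p)//B3LYP-D3(BJ)/def2-SVP in the gas phase. For the two sides I note a reaction energy that comes to -34.4 kcal/mol between the separate, relaxed molecules of the two sides, in electronic energy at M06-2X/6-311+G(d,p)//B3LYP-D3(BJ)/def2-SVP in the gas phase. I set it against my reference: going from B3LYP-D3(BJ)/def2-SVP to M06-2X/6-311+G(d,p)//B3LYP-D3(BJ)/def2-SVP, in electronic energy in the gas phase, raises the barrier, counted from the separated molecules, by 4.1 kcal/mol.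

I stay with that name and change the basis set. Here I read a barrier that comes to 19.3 kcal/mol above the separated molecules, in electronic energy at M06-2X/def2-TZVP//B3LYP-D3(BJ)/def2-SVP in the gas phase. The step itself comes out as a reaction energy that comes to -33.6 kcal/mol between the separate, relaxed molecules of the two sides, in electronic energy at M06-2X/def2-TZVP//B3LYP-D3(BJ)/def2-SVP in the gas phase. Again I write the shift: going from B3LYP-D3(BJ)/def2-SVP to M06-2X/def2-TZVP//B3LYP-D3(BJ)/def2-SVP, in electronic energy in the gas phase, raises the barrier, counted from the separated molecules, by 5.5 kcal/mol.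

Now the pair under the next name. I note a barrier that comes to 17.3 kcal/mol above the separated molecules, in electronic energy at ωB97X-D/def2-SVP//B3LYP-D3(BJ)/def2-SVP in the gas phase, and beside it a reaction energy that comes to -38.1 kcal/mol between the separate, relaxed molecules of the two sides, in electronic energy at ωB97X-D/def2-SVP//B3LYP-D3(BJ)/def2-SVP in the gas phase. Going from B3LYP-D3(BJ)/def2-SVP to ωB97X-D/def2-SVP//B3LYP-D3(BJ)/def2-SVP, in electronic energy in the gas phase, raises the barrier, counted from the separated molecules, by 3.5 kcal/mol.

Its partner comes next. This single point has a barrier that comes to 20.3 kcal/mol above the separated molecules, in electronic energy at ωB97X-D/def2-TZVP//B3LYP-D3(BJ)/def2-SVP in the gas phase, and beside it a reaction energy that comes to -32.8 kcal/mol between the separate, relaxed molecules of the two sides, in electronic energy at ωB97X-D/def2-TZVP//B3LYP-D3(BJ)/def2-SVP in the gas phase. Going from B3LYP-D3(BJ)/def2-SVP to ωB97X-D/def2-TZVP//B3LYP-D3(BJ)/def2-SVP, in electronic energy in the gas phase, raises the barrier, counted from the separated molecules, by 6.5 kcal/mol.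

One level remains. I record a barrier that comes to 14.2 kcal/mol above the separated molecules, in electronic energy at PBE0-D3(BJ)/def2-TZVP//B3LYP-D3(BJ)/def2-SVP in the gas phase, and for the step a reaction energy that comes to -36.8 kcal/mol between the separate, relaxed molecules of the two sides, in electronic energy at PBE0-D3(BJ)/def2-TZVP//B3LYP-D3(BJ)/def2-SVP in the gas phase. Going from B3LYP-D3(BJ)/def2-SVP to PBE0-D3(BJ)/def2-TZVP//B3LYP-D3(BJ)/def2-SVP, in electronic energy in the gas phase, moves the barrier, counted from the separated molecules, by 0.4 kcal/mol: the two values count as about the same.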